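The question is what barrier the step from `[N-:4]=[N+:5]=[CH:6][C:8](=O)[CH2:9]Oc1ccccc1` to `N#N` and `O=C=CCOc1ccccc1` has, and how far that number differs among three levels of theory.

Two bonds have to break, C9-C8 and C6-N5, and one has to form, C9-C6. C9, the methylene carbon that carries the phenoxy group, thus leaves the carbonyl carbon C8 and ends up bonded to C6, the diazo carbon. C6 keeps its hydrogen and gives up N5, which departs with N4 as `[N:4]#[N:5]`. In the same step, C8-C6 rises to a double bond, and N5-N4, drawn double in the reactant, is drawn triple in the departing molecule. The phenoxy group stays on C9 throughout, the oxygen stays on C8, and no bond within the phenoxy group stands among those that change.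

As drawn, from left to right, this step is a Wolff rearrangement.

The structures leave three things open. How high does the saddle point of this shift lie? What energy separates the two sides of the step? How far do these numbers differ from one level to another?

The saddle point and the minima on both sides were optimised at B3LYP-D3(BJ)/def2-SVP, and each other level is a single point on those structures. For the numbers, what follows is electronic energy at B3LYP-D3(BJ)/def2-SVP in the gas phase wherever nothing else is named, with each barrier counted from the reactant at its lowest located minimum. At the geometry's own level, the step from `[N-]=[N+]=CC(=O)COc1ccccc1` has a 47.3 kcal/mol barrier in electronic energy above the reactant at its lowest located minimum at B3LYP-D3(BJ)/def2-SVP in the gas phase. Between its two sides the calculation finds a -21.8 kcal/mol reaction energy in electronic energy between the separate, relaxed molecules of the two sides at B3LYP-D3(BJ)/def2-SVP in the gas phase.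

The single points come next. What height does the first of them assign to the same saddle point? The answer is a 43.7 kcal/mol barrier in electronic energy above the reactant at its lowest located minimum at B3LYP/6-31G(d)//B3LYP-D3(BJ)/def2-SVP in the gas phase. Set against the geometry's own level, in electronic energy in the gas phase, the change from B3LYP-D3(BJ)/def2-SVP to B3LYP/6-31G(d)//B3LYP-D3(BJ)/def2-SVP lowers the barrier, counted from the reactant at its lowest located minimum, by 3.7 kcal/mol. What of the two sides of the step? Here the result is a -26.3 kcal/mol reaction energy in electronic energy between the separate, relaxed molecules of the two sides at B3LYP/6-31G(d)//B3LYP-D3(BJ)/def2-SVP in the gas phase.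

One single point remains, and the same two questions apply. For the saddle point it yields a 44.5 kcal/mol barrier in electronic energy above the reactant at its lowest located minimum at ωB97X-D/def2-TZVP//B3LYP-D3(BJ)/def2-SVP in the gas phase. Against the geometry's own level, in electronic energy in the gas phase, the change from B3LYP-D3(BJ)/def2-SVP to ωB97X-D/def2-TZVP//B3LYP-D3(BJ)/def2-SVP lowers the barrier, counted from the reactant at its lowest located minimum, by 2.8 kcal/mol. For the two sides, the calculation arrives at a -30.1 kcal/mol reaction energy in electronic energy between the separate, relaxed molecules of the two sides at ωB97X-D/def2-TZVP//B3LYP-D3(BJ)/def2-SVP in the gas phase.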